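Start with the groups at the reacting atoms, and read them off the reaction as drawn: `Fc1cc(F)cc([C@:3]23O[C@H:4]([CH:8]=[CH:6]2)[C:1](C(F)(F)F)=[C:5]3C(F)(F)F)c1>>Fc1cc(F)cc(-[c:3]2o[cH:4][c:1](C(F)(F)F)[c:5]2C(F)(F)F)c1.[CH:6]#[CH:8]`. The step drawn here, read from left to right, is a retro-Diels-Alder loss of an alkyne from a 7-oxanorbornadiene to a furan.

What does the molecule on the left carry? It is a bicycle, and C3 and C4 are its two bridgeheads, linked to each other through one oxygen atom. C3 carries an aryl ring, a phenyl ring with two fluorine atoms, each meta to the carbon joined to C3. C4 carries a hydrogen atom in that place, so you can tell the two bridgeheads apart at a glance. Two carbon bridges run between them. One consists of C6 and C8, joined by a double bond, each with one hydrogen atom and no other group. The other consists of C5 and C1, also joined by a double bond, and each of these carries a trifluoromethyl group. C5 stands next to C3, and C1 stands next to C4. Walk round C3, C6, C8, C4, C1 and C5 and you have traced a ring of six carbons, with the oxygen spanning it.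

Which bonds have to go? Two bonds break, C3-C6 and C4-C8, and each of them joins a bridgehead to the bridge that bears only hydrogen. The oxygen keeps both of its bonds through the step. One molecule goes in and two come out.

What leaves? C6 and C8 depart with their two hydrogen atoms as the alkyne `[CH:6]#[CH:8]`, and C8-C6 rises to a triple bond. What stays? A five-membered ring of the oxygen, C3, C5, C1 and C4, which is the furan `Fc1cc(F)cc(-[c:3]2o[cH:4][c:1](C(F)(F)F)[c:5]2C(F)(F)F)c1`. Write that furan with localised bonds and you can follow the rest: C3-C5 rises to a double bond, C1-C4 rises to a double bond, and C5-C1 drops to a single bond.

Where do the groups end up? The aryl ring stays on C3, and the two trifluoromethyl groups stay on C5 and C1. C4 is the one ring carbon of the furan that carries hydrogen.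

How high is the climb, and how far have the two breaking bonds come at the saddle point?

Energies are electronic, at B3LYP-D3(BJ)/def2-SVP in the gas phase, counted from the minimum at the reactant end of the path; how far a bond has come means the share made of its change in Wiberg bond order between the path's two ends. The step has a barrier of 34.1 kcal/mol and a reaction energy of +6.9 kcal/mol. The saddle point in numbers: C3-C6 2.20 Å (bond order 0.36) and C4-C8 2.06 Å (bond order 0.43). The 90 steps of its class, computed alike, have a median of 60% for how far the two breaking bonds have come at the saddle point, and eight of ten lie between 59% and 62%; here it is 59% on the mean: this step lies at the lower edge of that span, within a point of its end. Halved at the median of their reaction energies, +11.2 kcal/mol, these steps show a median of 60% at the saddle points of the less uphill half and of 61% in the other half: within a point of each other: in this class the two halves do not part; this step is of the less uphill half. Its class beside two others computed alike, in the order of their median reaction energies; each gives that median and the median of how far the bonds have come at the saddle points: a 1,3-dipolar cycloaddition of an azomethine imine to an alkene, 120 steps: -37.5 kcal/mol, 31%; a 4 pi electrocyclic ring closure of a pentadienyl cation, 43 steps: -19.5 kcal/mol, 29%; this step's class, 90 steps: +11.2 kcal/mol, 60%. Within 2 points of the median of this step's class: there lie eight of ten or more of its steps, and so much a next step of the class has to allow for.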